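`C[C:6]1(C)[C:1](=O)[O:9][C@H:5]1c1ccc(Br)cc1`

Two methyl groups on C6, a hydrogen and a para-bromophenyl group on C5, a carbonyl oxygen on C1: that is what you see at the labelled atoms of `C[C:6]1(C)[C:1](=O)[O:9][C@H:5]1c1ccc(Br)cc1>>C[C:6](C)=[CH:5]c1ccc(Br)cc1.O=[C:1]=[O:9]`. The step drawn here, read from left to right, is a loss of carbon dioxide from a beta-lactone ([2+2] cycloreversion to an alkene).

What is the reactant? Four atoms make up its ring, C1, O9, C5 and C6, so you are looking at a four-membered cyclic ester. C1 is the ester carbon: it holds the carbonyl oxygen outside the ring and the ring oxygen O9. O9 links C1 to C5. C5 is the one stereocentre of the molecule, and the aromatic ring is attached directly to it, with the bromine at the para position of that ring. C6 is a quaternary carbon: its four bonds go to C1, to C5 and to the two methyl groups.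

Which bonds change? Two ring bonds break, C6-C1 and C5-O9, and these two share no atom. The other two ring bonds remain: C6-C5 rises to a double bond, and O9-C1 rises to a double bond. The bromine and the methyl groups take part in none of these changes.

What comes out? Two molecules, `C[C:6](C)=[CH:5]c1ccc(Br)cc1` and `O=[C:1]=[O:9]`. In the alkene, a new carbon-carbon double bond joins C6, which bears its two methyl groups, to C5, which bears its hydrogen and the para-bromophenyl group, and the stereocentre is gone. In carbon dioxide, C1 holds two double bonds to oxygen, one of them to O9.

Gas phase, electronic energies, barriers from the reactant at its lowest located minimum; the geometries come from B3LYP-D3(BJ)/def2-SVP. 44.4 kcal/mol at M06-2X/def2-TZVP, 44.1 kcal/mol at ωB97M-V/def2-TZVP: this step's barrier moves by -0.3 kcal/mol between the two. The class's own record, 166 steps computed alike: a median move of -0.6 kcal/mol, eight of ten from -1.2 kcal/mol to 0.0 kcal/mol: this step lies inside that span. In eight of ten or more of these steps the class's median, added to the barrier at M06-2X/def2-TZVP, gave the barrier at ωB97M-V/def2-TZVP to within 0.6 kcal/mol: on a next step of the class computed alike allow for that much. On this step itself 44.4 kcal/mol with the median added gives 43.8 kcal/mol, 0.3 kcal/mol from the 44.1 kcal/mol at ωB97M-V/def2-TZVP: within that allowance.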